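`C=[C:9](C)[C:1](=O)/[CH:5]=[CH:6]/C`

Question: what does exchanging the methyl group on C9 for a hydroxy group do to the barrier of this shift of an alkenyl group, and what differs at the two saddle points?

Read the structures as drawn. In the methyl member, `C=[C:9](C)[C:1](=O)/[CH:5]=[CH:6]/C`, C9 is bonded to the carbonyl carbon C1, carries a terminal methylene group by a double bond, and bears the methyl group. C1 is bonded in turn to C5, and C5 is doubly bonded to C6, which bears a methyl group of its own. In the product, `C=[C:9](C)[C@@H:6](C)[CH:5]=[C:1]=O`, C9 sits on C6. Between the two drawings C9-C6 forms and C1-C9 breaks, C1-C5 rises to a double bond, and C5-C6 drops to a single bond. The reacting atoms C1, C5, C6 and C9 form a ring of four atoms at the transition state. The hydroxy member, `C=[C:9](O)[C:1](=O)/[CH:5]=[CH:6]/C`, gives `C=[C:9](O)[C@@H:6](C)[CH:5]=[C:1]=O` by the same changes. The varied group stands directly on C9, the atom that gives up one bond and receives another.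

The forecaster pictured C9 and its methylene group as a nucleophile that should add to C6 while the bond to C1 loosens. It reasoned that any group feeding electron density into this vinyl unit would ease the attack. The forecaster argued that the oxygen lone pair of the hydroxy group should do this better than a methyl group could. It thought that the hydroxy group would also stabilise whatever positive or radical character gathers on C9. A contact between the hydroxy hydrogen and the carbonyl oxygen in the reactant might offset some of that gain, the forecaster judged. It therefore expected the hydroxy member to have the lower barrier by a clear margin.

On the convention: barriers are counted from the reactant as the data set optimised it on its own; unless something else is named they are given in electronic energy, in the gas phase, at B3LYP-D3/TZVP. The energies are the RGD1 data set's own, at B3LYP-D3/TZVP; the set assigned each saddle point to its reaction with a trained classifier and reports no path followed from any of them at a DFT level; bond orders and charges are ours, at B3LYP-D3(BJ)/def2-SVP on the data set's geometries. As to which member comes out below: the blind forecast that the hydroxy member would have the lower barrier does not hold: the barrier in electronic energy at B3LYP-D3/TZVP in the gas phase (above the reactant as the data set optimised it on its own) for the methyl member, 69.3 kcal/mol, is lower than that for the hydroxy member, 71.6 kcal/mol. For the size of the separation, the blind forecast of 4.0 kcal/mol for the gap by which the hydroxy member would lie below the other, both barriers taken in electronic energy at B3LYP-D3/TZVP in the gas phase (above the reactant as the data set optimised it on its own), came out 6.3 kcal/mol too large. Set from one member to the other, the barrier in electronic energy at B3LYP-D3/TZVP in the gas phase (above the reactant as the data set optimised it on its own) of the hydroxy member lies 2.3 kcal/mol above that of the methyl member.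

Now the two saddle points. The group stands on C9, and the bond to ask about next is the breaking one, C1-C9. In length, C1-C9 at the transition state of the hydroxy member, 1.77 Å, is longer than that bond at the transition state of the methyl member, 1.71 Å. For what follows, the bond orders are of Wiberg's kind, in the IAO basis, at B3LYP-D3(BJ)/def2-SVP on the data set's geometries. By that measure, the share of its change in bond order that C1-C9 has made at the transition state of the methyl member, 31%, is smaller than that at the transition state of the hydroxy member, 38%. Turning to the forming bond, the two members are about the same in the C9-C6 distance and the share of its change in bond order that C9-C6 has made, all at the transition state. Within each member the two bonds can be set against each other: at the transition state of the methyl member, C1-C9 is less advanced than C9-C6, and at the transition state of the hydroxy member, C9-C6 is further along than C1-C9. On the position of the saddle point, the transition state is central in both members. For the two sides of the step, the reaction energy in electronic energy at B3LYP-D3/TZVP in the gas phase (between the molecules of the two sides, each as the data set optimised it on its own) for the methyl member, 7.7 kcal/mol, and that for the hydroxy member, 7.0 kcal/mol, are about the same.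

Which length at the transition state goes with the lower barrier?

In this pair the lower barrier in electronic energy at B3LYP-D3/TZVP in the gas phase goes with the shorter C1-C9 distance at the transition state.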